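How much does the barrier of this step depend on the level of theory?

Let us start with the step as drawn: `[N-:7]=[N+:6]=[O:1].C/[CH:4]=[CH:3]\C1OCCO1>>C[C@H:4]1[N:7]=[N:6][O:1][C@H:3]1C1OCCO1`. On the left stands a chain of three atoms, with O1 at one end, N6 in the middle carrying the formal positive charge, and N7 at the other end carrying the formal negative charge. The alkene beside it has one hydrogen on each of C3 and C4. A methyl group sits on C4, and C3 carries a five-membered ring with two oxygens, attached through the ring carbon that lies between those oxygens. Two bonds form, O1-C3 and N7-C4. C3-C4 drops to a single bond, and O1-N6 drops to a single bond as well. A new five-membered ring closes in the product. As drawn, from left to right, this step is a 1,3-dipolar cycloaddition of nitrous oxide to an alkene.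

The saddle point of this step, where the reacting atoms form a ring of five atoms, and the minima on both sides were optimised at B3LYP-D3(BJ)/def2-SVP in the gas phase. Every other level is a single point on those structures. Your question then splits in two: what does going to each other level do to the barrier, and what barrier stands at each level?

For the numbers, what follows is electronic energy at B3LYP-D3(BJ)/def2-SVP in the gas phase, with each barrier counted from the separated molecules, wherever nothing else is named. We take the levels one functional after another, and one basis set after another. Starting from the level of the geometry, at B3LYP-D3(BJ)/def2-SVP, in electronic energy, the D3(BJ) dispersion term lowers the barrier, counted from the separated molecules, by 6.5 kcal/mol. With another functional and another basis set, from B3LYP-D3(BJ)/def2-SVP to M06-2X/6-311+G(d,p)//B3LYP-D3(BJ)/def2-SVP the barrier, counted from the separated molecules, rises by 4.8 kcal/mol; both barriers are in electronic energy in the gas phase. With a third functional on that same basis set, from B3LYP-D3(BJ)/def2-SVP to ωB97X-D/6-311+G(d,p)//B3LYP-D3(BJ)/def2-SVP the barrier, counted from the separated molecules, rises by 6.4 kcal/mol; both barriers are in electronic energy in the gas phase. With that third functional on a different basis set, from B3LYP-D3(BJ)/def2-SVP to ωB97X-D/def2-TZVP//B3LYP-D3(BJ)/def2-SVP the barrier, counted from the separated molecules, rises by 10.2 kcal/mol; both barriers are in electronic energy in the gas phase.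

Now the barriers themselves, in the same order of levels, with the geometry's own level at the head. Computed on those structures, the barrier in electronic energy above the separated molecules in the gas phase, always with the saddle point and the minima on both sides as optimised at B3LYP-D3(BJ)/def2-SVP, comes to 21.4 kcal/mol at B3LYP-D3(BJ)/def2-SVP, 27.9 kcal/mol at B3LYP/def2-SVP, 26.2 kcal/mol at M06-2X/6-311+G(d,p), 27.8 kcal/mol at ωB97X-D/6-311+G(d,p) and 31.6 kcal/mol at ωB97X-D/def2-TZVP.

What about the energy between the two sides of the step? At the geometry's own level the calculation has a -12.0 kcal/mol reaction energy in electronic energy between the separate, relaxed molecules of the two sides at B3LYP-D3(BJ)/def2-SVP in the gas phase. The next entry is a -6.0 kcal/mol reaction energy in electronic energy between the separate, relaxed molecules of the two sides at B3LYP/def2-SVP//B3LYP-D3(BJ)/def2-SVP in the gas phase. With the second functional the step shows a -18.1 kcal/mol reaction energy in electronic energy between the separate, relaxed molecules of the two sides at M06-2X/6-311+G(d,p)//B3LYP-D3(BJ)/def2-SVP in the gas phase. The third functional brings a -13.9 kcal/mol reaction energy in electronic energy between the separate, relaxed molecules of the two sides at ωB97X-D/6-311+G(d,p)//B3LYP-D3(BJ)/def2-SVP in the gas phase, on the one basis set. On the other basis set the step comes out with a -10.4 kcal/mol reaction energy in electronic energy between the separate, relaxed molecules of the two sides at ωB97X-D/def2-TZVP//B3LYP-D3(BJ)/def2-SVP in the gas phase.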